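`c1ccc([C:4]2=[N:2][C@H:6](C3CC3)[CH2:9]2)cc1>>c1ccc([C:4](/[N:2]=[CH:6]\C2CC2)=[CH2:9])cc1`

`c1ccc([C:4]2=[N:2][C@H:6](c3ccncc3)[CH2:9]2)cc1>>c1ccc([C:4](/[N:2]=[CH:6]\c2ccncc2)=[CH2:9])cc1`

Each of the two reactions drawn here, read from left to right, is a four-electron ring opening of a 1-azetine.

The single change between the two structures: the group on C6 is cyclopropyl in the cyclopropyl member and 4-pyridyl in the 4-pyridyl member. The rest of the drawing is shared. Each reactant is a four-membered ring of one nitrogen and three carbons, with one double bond in the ring. Going round it: C4 carries a phenyl ring and is double-bonded to N2, N2 is singly bonded to C6, C6 carries the varied group and one hydrogen, and C9, a methylene carbon, links C6 to C4.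

In both members C9-C6 breaks. No new bond forms between atoms that were apart. In the same step C9-C4 rises to a double bond, N2-C6 rises to a double bond, and C4-N2 drops to a single bond.

The varied group sits directly on C6, an atom that loses a bond. In the cyclopropyl member C6 is attached to a carbon of a saturated three-membered ring. In the 4-pyridyl member it is attached to the ring carbon opposite the pyridine nitrogen. Each product is an open chain, with C9 as a terminal methylene at one end and C6, still holding its hydrogen and the group, at the other.

No structure is optimised anew in the solvent model: the geometries are the gas-phase ones; a gap is called only where it is larger than 1.0 kcal/mol; for either member a barrier is the height above the reactant at its lowest located minimum; the barriers are given in electronic energy, all of them at B3LYP-D3(BJ)/def2-SVP.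

The cyclopropyl member's barrier stands at 36.6 kcal/mol and the 4-pyridyl member's at 34.9 kcal/mol in the gas phase: the 4-pyridyl member has the lower barrier, by 1.7 kcal/mol.

In a conductor-like polarizable continuum model of acetonitrile one finds a barrier of 36.9 kcal/mol for the cyclopropyl member and of 35.0 kcal/mol for the 4-pyridyl member; the 4-pyridyl member's is the lower by 1.9 kcal/mol.

The change from the gas phase to the conductor-like model of acetonitrile moves the cyclopropyl member's barrier by +0.3 kcal/mol and the 4-pyridyl member's by +0.1 kcal/mol; the gap, the 4-pyridyl member's barrier less the cyclopropyl member's, goes from -1.7 kcal/mol to -1.9 kcal/mol: a move of 0.2 kcal/mol.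

Among 399 counted pairs that 336 reactions of the class form, a gap moves by 0.4 kcal/mol in the median where a barrier moves by 0.4 kcal/mol (sizes alone), and by 0.9 kcal/mol or less in eight pairs of ten; 266 of the pairs have a gap that is called in the gas phase: in the conductor-like model of acetonitrile the order is kept in 248 of these, turned round in none and too close to call in 18; the count takes in this pair too.

Should a further pair of this class come up, the gap in the gas phase carries over to the conductor-like model of acetonitrile as it is, within 0.9 kcal/mol in eight cases of ten; a barrier's own median move, 0.4 kcal/mol, does not exceed a gap's 0.4 kcal/mol; these numbers leave aside how near the continuum model comes to the truth.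

With 0.2 kcal/mol, the move of this pair's gap lies within the allowance of 0.9 kcal/mol; the order of the two holds, with the 4-pyridyl member the lower in the gas phase as in the conductor-like model of acetonitrile.

How often such an estimate holds was counted on some computed cases of the class; for further cases it may hold less often.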